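Question: for the step `C[N-:1][N+:3]#[C:9]C(F)(F)F.C[C:6](C1CC1)=[CH2:2]>>C[N:1]1[N:3]=[C:9](C(F)(F)F)[C@@:6](C)(C2CC2)[CH2:2]1`, how high is the barrier, how long are the forming bonds C9-C6 and N1-C2 at the transition state, and where on the path does that transition state lie?

The forecaster saw the structures, the bonds that change, the level, the medium and what was asked; it saw no number of the calculation. As drawn, from left to right, this step is a 1,3-dipolar cycloaddition of a nitrile imine to an alkene. Partner A is `C[N-:1][N+:3]#[C:9]C(F)(F)F`, which bears N1, N3 and C9, and partner B is `[CH2:2]=[C:6](C)C1CC1`, which bears C2 and C6. In partner A, N3 stands between N1 and C9 and carries the formal positive charge, while N1 carries the formal negative charge and a methyl group. C9 bears the trifluoromethyl group. In partner B, C6 bears a methyl group and a cyclopropyl ring, and C2 is the methylene end of the double bond. Two bonds form, C9-C6 and N1-C2, and these close a ring of five atoms. As drawn, C9-N3 drops to a double bond and C6-C2 drops to a single bond.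

The forecaster reasoned that the trifluoromethyl group on C9 would lower the empty orbital of partner A. It expected the methyl and cyclopropyl groups on C6 to make partner B electron-rich. The forecaster concluded that this pairing would keep the barrier down. The forecaster reasoned that C9-C6 would stay long at the transition state because C6 must become quaternary and C9 bears the trifluoromethyl group. It expected N1-C2 to be the shorter contact of the two because C2 is a methylene carbon. The forecaster judged that a low barrier, a partner A close to its starting geometry and two long forming bonds would place the transition state early.

The calculation comes next, and energies are given in electronic energy with zero-point energy at ωB97X-D/def2-TZVP//B3LYP-D3(BJ)/def2-SVP in the gas phase and a barrier is counted from the separated molecules, unless something else is named. The climb to the saddle point divides into the cost of distorting each partner and the interaction between them. The 12.1 kcal/mol of electronic energy to distort partner A, the 5.1 kcal/mol of electronic energy to distort partner B and the electronic interaction energy of -14.9 kcal/mol between them add up to the barrier of 2.3 kcal/mol in electronic energy above the separated molecules at B3LYP-D3(BJ)/def2-SVP in the gas phase. For the height of the step, the calculation arrives at a barrier that comes to 10.9 kcal/mol in electronic energy with zero-point energy above the separated molecules at ωB97X-D/def2-TZVP//B3LYP-D3(BJ)/def2-SVP in the gas phase. The blind forecast of 12.0 kcal/mol for the barrier in electronic energy with zero-point energy above the separated molecules at ωB97X-D/def2-TZVP//B3LYP-D3(BJ)/def2-SVP in the gas phase lies 1.1 kcal/mol over the calculated value and counts as a hit. The overall balance of the step is a reaction energy of -64.3 kcal/mol in electronic energy with zero-point energy between the separate, relaxed molecules of the two sides at ωB97X-D/def2-TZVP//B3LYP-D3(BJ)/def2-SVP in the gas phase.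

Now the geometry of the saddle point. The path runs in one stage. The optimised structure has C9-C6 measuring 2.34 Å at the transition state. The forecast of 2.45 Å for C9-C6 is 0.11 Å longer than the calculated value and counts as a hit. The same structure has N1-C2 measuring 2.42 Å. The forecast of 2.15 Å for N1-C2 is 0.27 Å shorter than the calculated value. The guess that N1-C2 would be the shorter contact does not hold: it is longer than C9-C6 at the transition state. The finished ring has C9-C6 measuring 1.53 Å at the product end of the path and N1-C2 measuring 1.46 Å.

That leaves the position of the transition state on the path. By bond order is meant the Wiberg bond order in the IAO basis, by charge the IAO charge, at B3LYP-D3(BJ)/def2-SVP. The new contacts show a C9-C6 bond order of 0.24 at the transition state and an N1-C2 bond order of 0.22. Inside the reacting framework stand a C9-N3 bond order of 1.98, a C6-C2 bond order of 1.63 and an N1-N3 bond order of 1.52. The two new contacts have a synchronicity of 0.94 at the transition state. C9-C6 has made 25% of its change in bond order at the transition state, and N1-C2 has made 22% of its change in bond order. The two forming bonds have made 23% of their change in bond order on average. The blind forecast that the transition state would be early holds: the saddle point is early.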